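`COC(=O)O[C:8]1=[CH:2][CH2:3][N:6]=[N:5][CH2:4]1`

A methyl carbonate group hangs on C8 through one of its oxygens, and C8 carries no hydrogen. C2, bonded to C8 by the carbon-carbon double bond of the ring, carries one hydrogen. C3 and C4 are both methylene carbons, and N5 and N6 carry nothing beyond their ring bonds. The reaction as drawn: `COC(=O)O[C:8]1=[CH:2][CH2:3][N:6]=[N:5][CH2:4]1>>COC(=O)O[C:8]([CH:2]=[CH2:3])=[CH2:4].[N:6]#[N:5]`. As drawn, from left to right, this step is a retro-Diels-Alder loss of dinitrogen from a 3,6-dihydropyridazine to a diene.

The reactant `COC(=O)O[C:8]1=[CH:2][CH2:3][N:6]=[N:5][CH2:4]1` is a six-membered ring running C8, C2, C3, N6, N5, C4 and back to C8: four carbons and two nitrogens. Its second double bond joins N5 and N6. Each nitrogen is bonded to one methylene carbon, N6 to C3 and N5 to C4. The two methylene carbons have different neighbours: C4 is bonded directly to C8, the carbon with the carbonate group, while C3 is bonded to C2, the carbon with the hydrogen. So the two carbon-nitrogen bonds in question sit in different surroundings as drawn.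

Two bonds break: C3-N6 and C4-N5. No new connection between atoms appears; the remaining changes are changes of bond order. C3-C2 rises to a double bond, C8-C4 rises to a double bond, C2-C8 drops to a single bond, and N5-N6 rises to a triple bond. The two nitrogens leave as dinitrogen `N#N`, and the ring is gone. In the open-chain diene `[CH2:3]=[CH:2][C:8](=[CH2:4])OC(=O)OC`, C3 and C4 are terminal methylene ends, C2 bears its hydrogen and C8 bears the methyl carbonate group, whose own bonds stay as drawn in the reactant.

Both barriers are electronic energies in the gas phase, counted from the reactant at its lowest located minimum, on geometries from B3LYP-D3(BJ)/def2-SVP. Between B3LYP-D3(BJ)/def2-SVP and B3LYP-D3(BJ)/def2-TZVP this step's barrier moves by -1.8 kcal/mol: from 10.1 kcal/mol to 8.3 kcal/mol. Its class, 326 steps computed alike, has a median of -1.7 kcal/mol for that change, with eight of ten from -2.0 kcal/mol to -1.2 kcal/mol: this step lies inside that span. The barrier at B3LYP-D3(BJ)/def2-SVP with the class's median added came within 0.5 kcal/mol of the barrier at B3LYP-D3(BJ)/def2-TZVP in eight of ten or more of these steps: allow for as much on a next step of the class. Tried on this step: 8.4 kcal/mol expected, 8.3 kcal/mol found at B3LYP-D3(BJ)/def2-TZVP: off by 0.1 kcal/mol, inside the allowance.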